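`COc1cccc([C:6]#[N+:9][N-:1][C:5](OC)=[O:7])c1`

Look at one position in this series, the group on C6, and at the four groups tried there: 3-methoxyphenyl, 2-methoxyphenyl, 4-methoxyphenyl and 4-(methoxycarbonyl)phenyl. Everything else in the molecule stays the same from member to member. What does the reaction do? Take the 3-methoxyphenyl member, drawn with its labels: `COc1cccc([C:6]#[N+:9][N-:1][C:5](OC)=[O:7])c1>>COc1cccc(-[c:6]2[o:7][c:5](OC)[n:1][n:9]2)c1`.

Read the left side from the carbon end. C6 carries the group that varies and a triple bond to N9. N9 is drawn with a plus sign and is joined to N1, which is drawn with a minus sign. N1 is joined to C5, and C5 bears a methoxy group and a double bond to O7. So a chain runs from C6 through N9, N1 and C5 to O7, and its two ends are the atoms that meet. On the right side stands a five-membered ring holding two nitrogens, one oxygen and two carbons. One bond forms as drawn: C6-O7 forms, and it closes that ring. No bond breaks in the drawing. Within the ring, N1-C5 rises to a double bond, C6-N9 drops from a triple to a double bond and C5-O7 drops to a single bond. All four members share this step, with the same labels.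

What differs, then? Only the benzene ring attached to C6, and that ring sits directly on the carbon that takes up the new bond. Three members carry a methoxy group on that ring and differ in its place. In the 2-methoxyphenyl member, `CO[C:5](=[O:7])[N-:1][N+:9]#[C:6]c1ccccc1OC`, the methoxy group stands on the ring carbon next to the one bonded to C6. In the 3-methoxyphenyl member, `CO[C:5](=[O:7])[N-:1][N+:9]#[C:6]c1cccc(OC)c1`, one ring carbon lies between those two. In the 4-methoxyphenyl member, `CO[C:5](=[O:7])[N-:1][N+:9]#[C:6]c1ccc(OC)cc1`, the methoxy group stands opposite the ring carbon bonded to C6. The 4-(methoxycarbonyl)phenyl member, `CO[C:5](=[O:7])[N-:1][N+:9]#[C:6]c1ccc(C(=O)OC)cc1`, keeps that opposite place and carries a methoxycarbonyl group there. You can group them in two ways: by the kind of group, three methoxy and one methoxycarbonyl, or by its place, with two groups in the opposite position, one beside the ring carbon bonded to C6 and one in between.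

Two questions are open. How high is the barrier to closing the ring, and does it respond to the place of the methoxy group or to the kind of group? And what else changes from member to member alongside that barrier?

Now the energies, and first the convention: what follows is electronic energy at ωB97M-V/def2-TZVP on geometries from B3LYP-D3(BJ)/def2-SVP in the gas phase wherever nothing else is named, with each barrier counted from the reactant at its lowest located minimum. Start with two of the methoxy places: the barrier in electronic energy above the reactant at its lowest located minimum at ωB97M-V/def2-TZVP//B3LYP-D3(BJ)/def2-SVP in the gas phase for the 3-methoxyphenyl member, 9.4 kcal/mol, and that for the 2-methoxyphenyl member, 10.3 kcal/mol, are about the same. Now hold the opposite place and swap the group: the barrier in electronic energy above the reactant at its lowest located minimum at ωB97M-V/def2-TZVP//B3LYP-D3(BJ)/def2-SVP in the gas phase for the 4-methoxyphenyl member, 9.2 kcal/mol, and that for the 4-(methoxycarbonyl)phenyl member, 9.6 kcal/mol, are about the same. Across all four, the calculation finds a range of 1.1 kcal/mol between the lowest and the highest value of the barrier in electronic energy above the reactant at its lowest located minimum at ωB97M-V/def2-TZVP//B3LYP-D3(BJ)/def2-SVP in the gas phase in the series.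

Which other quantity can you set beside these barriers? Start with the whole step from left to right: in rising order of the reaction energy in electronic energy between the separate, relaxed molecules of the two sides at ωB97M-V/def2-TZVP//B3LYP-D3(BJ)/def2-SVP in the gas phase: the 4-(methoxycarbonyl)phenyl member, -31.2 kcal/mol, and the 3-methoxyphenyl member, -30.6 kcal/mol, and the 4-methoxyphenyl member, -30.2 kcal/mol, about the same; the 2-methoxyphenyl member, -26.7 kcal/mol.

Next, look inside the step, at the saddle point. For that you need one more convention: the charges are IAO charges and the bond orders are of Wiberg's kind, in the IAO basis, at B3LYP-D3(BJ)/def2-SVP. How far along the path does the saddle point lie? The transition state is early in all four members. Now measure the gap between the two atoms that meet: in rising order of the length of C6-O7 at the transition state: the 2-methoxyphenyl member, 2.17 Å; the 3-methoxyphenyl member, 2.22 Å, and the 4-(methoxycarbonyl)phenyl member, 2.23 Å, and the 4-methoxyphenyl member, 2.23 Å, about the same.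

And the two atoms themselves? Begin with the carbon that takes up the bond, where the optimised structures have 0.18 e on C6 at the transition state of the 2-methoxyphenyl member and 0.22 e on C6 at the transition state of the 3-methoxyphenyl member. Beside these stand 0.20 e on C6 at the transition state of the 4-methoxyphenyl member and 0.21 e on C6 at the transition state of the 4-(methoxycarbonyl)phenyl member. At the oxygen end you find -0.48 e on O7 at the transition state of the 2-methoxyphenyl member and -0.48 e on O7 at the transition state of the 3-methoxyphenyl member. The remaining two members carry -0.48 e on O7 at the transition state of the 4-methoxyphenyl member and -0.47 e on O7 at the transition state of the 4-(methoxycarbonyl)phenyl member.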